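How high is the barrier for this step? We put the drawing on the board first: `[Pd:3]<-1(<-[CH:6](=[CH2:2]1)C(=O)OC)(<-[C:5]1N(C=CN1C(C)C)C(C)C)([c:4]1cc(F)cc(/C=N/NC(=O)CCc2ccc(cc2)F)c1O)[Br:1]>>[Pd:3]<-12(<-[cH]3c(F)cc(c([c:4]31[CH2:2][C@H:6]2C(=O)OC)O)/C=N/NC(CCc1ccc(F)cc1)=O)(<-[C:5]1N(C(C)C)C=CN1C(C)C)[Br:1]`

The step is the shift of an aryl carbon from palladium to a bound alkene. We read the metal next and find the alkene C6-C2 held by both of its carbons, with the methyl ester on C6 and a bare methylene at C2. At the start Pd3 carries a diisopropyl imidazolylidene carbene and bromide. The energies and coordinates rest on OrbMol v2, which is a neural network potential. As drawn, C4-C2 forms, Pd3-C2 breaks and Pd3-C4 loosens. This is a single step of the cycle, from a complex treated as formed. At the start C4 stands across Pd3 from Br1, at the end C6 from C5, and no rearranged form was examined. We also note that the ring on C4 carries a fluorine, a hydroxyl and the hydrazone chain. At the start the alkene already lies near the plane of the other ligands, and the cost of turning it from an upright form is not counted. At the end the ring that moved is held side-on by Pd3, through C4 and a neighbouring carbon, drawn as two arrows.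

The forecaster saw the drawing, the kind of step, the method and a note on the starting form, and no number. The forecaster took the metal for a neutral centre and, with the alkene already placed for reaction, saw little turning to pay for ahead of the shift. The carbene, a strong donor, was thought to loosen the alkene across from it and lift the start a little, while the ester made the bare end C2 a good acceptor for the aryl group and left palladium on the carbon bearing the ester, the favoured orientation. Against that stood a neutral metal, less electrophilic than a cationic one, with bromide still in place, and the ortho hydroxyl and the remote hydrazone chain were judged to change little, which pointed to a moderate barrier. The forecaster judged that trading an alkene pi bond and a metal-aryl bond for a carbon-carbon sigma bond and a metal-alkyl bond was clearly downhill, with the side-on arene contact recovering part of what the metal lost. The saddle was pictured as tight and moderately early given that release of energy, with Pd3-C4 only a little stretched from its starting length.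

Now we turn to the calculation and take the geometry first. At the saddle point C4-C2 comes to 1.96 Å; it is 2.74 Å in the reactant form and 1.52 Å in the product form. On C4-C2 at the saddle the forecaster offered 2.05 Å, which is 0.09 Å too long. Pd3-C4 moves from 2.03 Å in the reactant form to 2.09 Å at the saddle point, and the guess for Pd3-C4 at the transition state, 2.08 Å, turned out 0.01 Å too short. At the transition state Pd3-C2 stands at 2.33 Å; it is 2.31 Å in the reactant form and 2.69 Å in the product form. In the reactant form C6-C2 is 1.36 Å, at the transition state 1.43 Å, in the product form 1.52 Å. Pd3-C6 passes from 2.12 Å at the saddle point to 2.07 Å in the product form.

OrbMol v2 imitates ωB97M-V/def2-TZVPD; a small network taught at that level on similar steps corrected its electronic energies. With that on the board we read the energies along the step. The measure is gas-phase electronic energy, from the starting form, where nothing else is named. The calculation gives a 12.7 kcal/mol barrier in electronic energy. One initial conformer stands behind the barrier. The forecast of 15.0 kcal/mol for the barrier in electronic energy proved 2.3 kcal/mol too high. We write beside it a barrier of 13.3 kcal/mol in free energy (298 K, one atmosphere, low modes treated after Grimme). The free energy of the step at 298 K comes to -6.5 kcal/mol. Thermal terms come from the uncorrected potential. The step ends 8.0 kcal/mol below its start in electronic energy. The forecast of -13.0 kcal/mol for the end minus the start in electronic energy ended up 5.0 kcal/mol too low.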